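On seeing the reactant `C[CH:5]([NH:8][NH:4]N)[CH3:2]`, the forecaster thought of a loss of methane in which the methyl group would take a hydrogen from nitrogen. The drawn structures give the bookkeeping. In the reactant the methyl carbon C2 is bonded to C5, C5 to N8, N8 to N4, and N4 bears H4 and the terminal amino group. In the products `C[CH-:5]/[NH+:8]=[N:4]/N` and `[CH4:2]`, C5-C2 breaks, N4-H4 breaks and C2-H4 forms, and a formal negative charge is drawn on C5 beside a formal positive charge on N8. The reacting atoms C2, C5, N8, N4 and H4 form a ring of five atoms at the transition state.

The forecaster reasoned that an unactivated carbon-carbon single bond would have to be given up. It reasoned further that the methyl carbon would accept the hydrogen with poor orbital alignment. No strong pi bond between neutral atoms was expected to pay for this. The forecaster thought that the lone pair on N8 should help to push the methyl group out, and that the amino group on N4 should stabilise the dipole being made. Even with this help the forecaster expected a very costly step. For the geometry, the forecaster argued that the methyl group would have to swing from C5 toward H4 across the ring, so that the carbon-carbon distance should be strongly stretched. The forecaster assumed that the methyl group should become basic enough before it could pull the proton from nitrogen, so that the bond from nitrogen to hydrogen should be only moderately elongated. The forecaster concluded that a transition state with the heavy-atom bond mostly broken should be late.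

The saddle point and the energies are the RGD1 data set's: electronic energies at B3LYP-D3/TZVP in the gas phase, each side as the set optimised it, each molecule on its own. The set assigned the saddle point to this reaction with a trained classifier and reports no path followed from it at a DFT level. Bond orders (Wiberg, IAO basis) and IAO charges are ours, at B3LYP-D3(BJ)/def2-SVP on the set's geometries.

The optimised saddle point has C5-C2 at 2.47 Å at the transition state. On this distance, the forecast of 2.40 Å for C5-C2 came out 0.07 Å too short, which counts as a hit. The bond from nitrogen to the migrating hydrogen comes next, and the geometry shows N4-H4 at 1.23 Å. The forecast of 1.20 Å for N4-H4 came out 0.03 Å too short, which counts as a hit. The new bond of methane appears as C2-H4 at 1.47 Å.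

The bond orders describe the same picture in another unit. The analysis assigns a C5-C2 bond order of 0.35 and an N4-H4 bond order of 0.53. Expressed as shares of the change between reactant and product, C5-C2 has made 65% of its change in bond order, and N4-H4 has made 42% of its change in bond order. For the bond being made, C2-H4 has made 41% of its change in bond order. Over all three, the three forming and breaking bonds have made 50% of their change in bond order on average. As to where the saddle point stands between the two sides, the blind forecast that the transition state would be late does not hold: the saddle point is central.

The energies remain. The products are reached with a reaction energy that comes to 21.6 kcal/mol. The back reaction faces a reverse barrier above the separate products that comes to 47.7 kcal/mol. In the forward direction the calculation finds a barrier above the reactant that comes to 69.3 kcal/mol. Against this value, the blind forecast of 90.0 kcal/mol for the barrier came out 20.7 kcal/mol too high.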